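Before any energy is quoted, look at what the drawing of `[NH2:4][C:2](=[O:3])[CH2:7]N1CC1` shows. The molecule is a primary amide whose carbonyl carbon C2 carries the oxygen O3 and the nitrogen N4. Next to C2 stands the methylene carbon C7, and C7 in turn is bonded to the nitrogen of an aziridine, a ring of three atoms. The hydrogen H7 sits on C7, the hydrogen H4 on N4.

The products are `[H][H]` and `[H]/[N:4]=[C:2]1\[O:3][C@H:7]1N1CC1`. To get there, C7-H7 breaks and N4-H4 breaks, while H4-H7 forms as the bond of the hydrogen molecule. O3-C7 forms as well, so a second small ring closes, made of C2, O3 and C7. As drawn, C2-O3 drops to a single bond and N4-C2 rises to a double bond. In the labelled form the whole step reads `C1CN1[CH2:7][C:2](=[O:3])[NH2:4]>>[H][H].[H]/[N:4]=[C:2]1\[O:3][C@H:7]1N1CC1`. At the saddle point the reacting atoms form a ring of six atoms.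

A sceptic now has to ask what a barrier for this step means. Counted from where, in what kind of energy, and at which level? The convention comes before any number: what follows is electronic energy at B3LYP-D3(BJ)/def2-SVP in the gas phase wherever nothing else is named, with each barrier counted from the minimum at the reactant end of the path. That level is also the one at which the saddle point and the minima on both sides were optimised; every other level is a single point on those geometries.

How high is the barrier, then, and what does each of the named levels make of it? For this step, on the geometries optimised at B3LYP-D3(BJ)/def2-SVP, the saddle point's and those of the minima on both sides, the barrier in electronic energy above the minimum at the reactant end of the path in the gas phase comes to 86.2 kcal/mol at B3LYP-D3(BJ)/def2-SVP, 87.6 kcal/mol at B3LYP/def2-SVP and 92.7 kcal/mol at ωB97M-V/def2-TZVP.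

What separates the two ends of the path? At the geometry's own level the calculation gives a 70.7 kcal/mol reaction energy in electronic energy between the minima at the two ends of the path at B3LYP-D3(BJ)/def2-SVP in the gas phase. With the dispersion term left out there is a 69.7 kcal/mol reaction energy in electronic energy between the minima at the two ends of the path at B3LYP/def2-SVP//B3LYP-D3(BJ)/def2-SVP in the gas phase. The third level yields a 70.3 kcal/mol reaction energy in electronic energy between the minima at the two ends of the path at ωB97M-V/def2-TZVP//B3LYP-D3(BJ)/def2-SVP in the gas phase.

What remains is the size of each shift in the barrier against the geometry's own level, taken in the same order. For the first change, in electronic energy in the gas phase, the change from B3LYP-D3(BJ)/def2-SVP to B3LYP/def2-SVP//B3LYP-D3(BJ)/def2-SVP raises the barrier, counted from the minimum at the reactant end of the path, by 1.4 kcal/mol. For the second, in electronic energy in the gas phase, the change from B3LYP-D3(BJ)/def2-SVP to ωB97M-V/def2-TZVP//B3LYP-D3(BJ)/def2-SVP raises the barrier, counted from the minimum at the reactant end of the path, by 6.5 kcal/mol.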